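On seeing `[CH2:6]([O:5]/[C:1](=[CH:3]/C(OCC)=O)c1nccc2ccccc12)[CH:7]=[CH2:9]>>[CH2:6]=[CH:7][CH2:9][C@@H:3]([C:1](c1c2ccccc2ccn1)=[O:5])C(OCC)=O`, the forecaster reasoned that the allyl fragment would migrate to C3 and that the enol ether would become a ketone. The drawing shows a Claisen shift of an allyl enol ether. In the drawn reactant, O5 joins C1 to the allyl group at C6, C3 bears the ester group and C1 bears the isoquinolinyl ring. Across the step, C9-C3 forms and C6-O5 breaks. C1-C3 turns into a single bond and O5-C1 becomes double. C7-C6 becomes a double bond and C9-C7 becomes single.

The forecaster argued that the isoquinolinyl ring on C1 should stabilise the developing carbonyl. The ester on C3 was thought to help the carbon-oxygen bond loosen. The forecaster reasoned that the same ester would also make C3 a weaker nucleophile. A twist of the ring at C1 might offset part of the gain. The forecaster judged that forming the ketone should still bring the barrier below that of the unsubstituted parent. The forecaster pictured a transition state with the carbon-oxygen bond stretched beyond its value in the parent. The new carbon-carbon bond was expected to be long, since C3 would be a weaker nucleophile.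

Energies and geometries were produced by the neural network potential OrbMol v2. Throughout, barriers start from the reactant-side minimum, in gas-phase electronic energy. For the step as drawn the computation returns a reaction energy of -20.4 kcal/mol, between the path's two minima. The reactant faces a barrier of 25.8 kcal/mol. The blind forecast of 26.0 kcal/mol for the barrier proved 0.2 kcal/mol too high. The path started from one initial conformer.

Next comes the structure of the saddle point, and here bond orders are Wiberg's, computed with GFN2-xTB. The two bonds that form and break show a bond order of 0.30 for C9-C3 in the transition state and a bond order of 0.38 for C6-O5. On the side of the ketone, the saddle point has a bond order of 1.39 for C1-C3 and a bond order of 1.43 for O5-C1. On the allyl side, it has a bond order of 1.41 for C7-C6 and a bond order of 1.54 for C9-C7.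

The lengths come next. For the bond that breaks, the reactant has a C6-O5 separation of 1.44 Å at the start of the path, and the saddle point has C6-O5 measuring 1.96 Å at the saddle point. The forecast of 2.00 Å for C6-O5 proved 0.04 Å too long. For the new bond, the product has C9-C3 measuring 1.54 Å at the product end of the path, and the saddle point has C9-C3 measuring 2.27 Å at the saddle. The forecast of 2.30 Å for C9-C3 came out 0.03 Å too long. The potential stands in for ωB97M-V with def2-TZVPD. A shift fitted to DFT on like steps lowered the energy of the saddle point by three tenths of a kcal/mol.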